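`CC(C)(c1c(F)c(F)c(F)c(F)c1F)[C:6]#[CH:8].Cl[B:3](Cl)[Cl:4]`

I need C6-B3 and C8-Cl4 to form and B3-Cl4 to break, all in `CC(C)(c1c(F)c(F)c(F)c(F)c1F)[C:6]#[CH:8].Cl[B:3](Cl)[Cl:4]>>CC(C)(c1c(F)c(F)c(F)c(F)c1F)/[C:6](=[CH:8]/[Cl:4])[B:3](Cl)Cl`. As drawn, from left to right, this step is a haloboration of an alkyne, boron and the halogen adding to one side over four centres. So two bonds form and one breaks. Now the atoms, one at a time. C6 is the inner alkyne carbon. It is joined to a carbon that bears two methyl groups and a benzene ring with five fluorines. C8 is the terminal alkyne carbon, and it carries one hydrogen. B3 starts with three chlorines. They look alike as drawn, and the label Cl4 marks the one that travels. On the right side, C6 holds the boron, and the boron keeps two chlorines. C8 holds Cl4 and keeps its hydrogen. C6-C8 is triple on the left and double on the right. The ring and the two methyl groups are drawn alike on both sides. So I follow three bonds and leave the rest alone.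

I need numbers now, and I fix what they mean. What follows is electronic energy at B3LYP-D3(BJ)/def2-SVP in the gas phase, with each barrier counted from the complex of the two partners, wherever nothing else is named. The charges are IAO charges and the bond orders are of Wiberg's kind, in the IAO basis.

I look at C6-B3, C8-Cl4 and B3-Cl4 on the climb. In the calculation, the point at 25% of the stretch of the path in which the bonds change has an electronic energy at B3LYP-D3(BJ)/def2-SVP in the gas phase of 20.6 kcal/mol above the complex of the two partners, with 1.98 Å for C6-B3 (bond order 0.38), 2.66 Å for C8-Cl4 (0.04), 1.84 Å for B3-Cl4 (0.97). Where does the transition state lie? 39% of the stretch of the path in which the bonds change lies before the transition state. Now the height of that saddle point. The calculation puts the climb at a 22.6 kcal/mol barrier above the complex of the two partners, in electronic energy at B3LYP-D3(BJ)/def2-SVP in the gas phase. Beside it stands a 25.1 kcal/mol barrier above the complex of the two partners, in electronic energy at ωB97M-V/def2-TZVP//B3LYP-D3(BJ)/def2-SVP in the gas phase.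

The path has a single stage. Three bonds are in play on it. Do the three bonds change together or one after the other? Along the path C6-B3 changes before C8-Cl4, and along the path C8-Cl4 and B3-Cl4 change together.

I go on to the next place on the path, with the same three bonds. The boron and Cl4 are the atoms to watch here, along with C8. The point at 75% of the stretch of the path in which the bonds change has an electronic energy at B3LYP-D3(BJ)/def2-SVP in the gas phase of 5.2 kcal/mol above the complex of the two partners, with 1.57 Å for C6-B3 (bond order 0.92), 1.86 Å for C8-Cl4 (0.92), 2.31 Å for B3-Cl4 (0.32). At 75% of that stretch the path is not yet at its end: the energy there lies 16.5 kcal/mol above the minimum at the product end of the path. The step has a -11.3 kcal/mol reaction energy between the minima at the two ends of the path, in electronic energy at B3LYP-D3(BJ)/def2-SVP in the gas phase.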